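The forecaster could see the drawing and the list of bonds that change, and it could see no length and no energy from the calculation. The drawing is this: `CC(C)[C@H](c1ccn(-c2ccc(C(F)(F)F)cc2)n1)[N@H+:11]([C@H](C)c1ccccc1)[C@@:4](Oc1ccccc1)(OC(C)(C)C)[O-:5].[nH:3]1[c:8](=[O:10])cccc1>>c1cc([C@H]([N:11]([C@:4](OC(C)(C)C)(Oc2ccccc2)[OH:5])[C@@H](c2ccccc2)C)C(C)C)nn1-c1ccc(C(F)(F)F)cc1.[n:3]1cccc[c:8]1[OH:10]`. As drawn, the step is a proton relay by way of 2-pyridone which converts a zwitterionic tetrahedral adduct into the neutral form.

In the substrate, N11 carries a positive charge and the proton H11, and O5 on C4 carries a negative charge. C4 also bears a phenoxy group and a tert-butoxy group. The pyridone has H3 on its ring nitrogen N3 and has O10 on C8, the ring carbon next to N3. Two bonds form, O5-H3 and H11-O10, and two break, N11-H11 and N3-H3. In the products, C4 bears a hydroxyl group at O5, and the ring carries its proton on O10.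

The forecaster reasoned that the pyridone would hand H3 from N3 to O5 and would take H11 from N11 onto O10. It reasoned that the charges sitting on either side of C4 would be very unfavourable. The forecaster expected neutralising them to release much energy even after paying for the change in the pyridone. It expected the barrier to pay for heavy-atom reorganisation and proton motion and for firm contacts in the reactant from H3 to O5 above all. The forecaster reasoned that the very basic O5 would pull hard on H3 and that O10 would grow more basic as a result. It expected H11 to move next and to stay closer to N11 than to O10 at the energy maximum. The forecaster argued that the two branched substituents on N11 might keep O10 at some distance. That contact should favour a stretched N11-H11 bond and a long forming H11-O10 bond.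

The computed side comes next. The source of the coordinates and energies is a neural network potential named OrbMol v2. Barriers start from the path's first minimum, in gas-phase electronic energy, if nothing else is said; at the reactant end the molecules form one complex. The step comes with a reaction energy of -2.8 kcal/mol between the path's two minima, where the products lie together as one complex. The relay faces an 8.5 kcal/mol barrier. The blind guess of 4.0 kcal/mol for the barrier turned out 4.5 kcal/mol too low. A single initial conformer stands behind the barrier.

With the energy in hand, the geometry is the next thing to read. The two bonds that break measure an N11-H11 distance of 1.04 Å at the reactant end of the path and an N3-H3 distance of 1.04 Å in the path's first minimum. On the H3 side, the transition state shows N3-H3 measuring 1.51 Å at the saddle and an O5-H3 distance of 1.06 Å in the transition state. The hydroxyl group on C4 shows O5-H3 at 0.99 Å at the product end of the path. Wiberg bond orders were computed with GFN2-xTB. On the same H3 side, the transition state has a bond order of 0.20 for N3-H3 in the transition structure and a bond order of 0.65 for O5-H3. Among the heavy atoms, the transition state has a bond order of 1.07 for C4-O5, a bond order of 0.86 for N11-C4 and a bond order of 1.33 for O10-C8.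

That leaves H11, the proton that moves from N11 to O10. The transition state gives its two bonds a bond order of 0.54 for N11-H11 and a bond order of 0.34 for H11-O10. The bond to N11 comes out with N11-H11 of length 1.21 Å in the transition structure. The guess of 1.20 Å for N11-H11 proved 0.01 Å too short. In the product, the bond to O10 shows H11-O10 at 0.98 Å at the product end of the path. At the saddle point, the same bond has an H11-O10 length of 1.32 Å in the transition structure. The guess of 1.35 Å for H11-O10 was 0.03 Å too long. The potential stands in for ωB97M-V/def2-TZVPD. The energy of the saddle point was lowered by three tenths of a kcal/mol, to match DFT on related steps.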